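`O=C(C(F)(F)F)[C:5]1=[CH:8][CH2:2][CH2:1]1>>O=C(C(F)(F)F)[C:5]([CH:8]=[CH2:2])=[CH2:1]`

`Fc1c(F)c(F)c([C:5]2=[CH:8][CH2:2][CH2:1]2)c(F)c1F>>Fc1c(F)c(F)c([C:5]([CH:8]=[CH2:2])=[CH2:1])c(F)c1F`

The two reactions drawn here belong to one class: read from left to right, each is an electrocyclic ring opening of a cyclobutene.

Same in both the trifluoroacetyl member and the pentafluorophenyl member: the core is a four-membered carbon ring with one double bond. Going round that ring: C5, C8, C2, C1, and back to C5. C8-C5 is the double bond, C8 carries one hydrogen, and C2 and C1 are methylene carbons. The reacting atoms are these same four in both members, so the bond changes get told once. C2-C1 breaks, the single bond between the two methylene carbons, and the ring opens there. C8-C2 rises to a double bond, C5-C1 rises to a double bond, and C8-C5 drops to a single bond.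

The one thing changed is the group on C5. The trifluoroacetyl member has a carbonyl carbon bonded to C5, and that carbon carries a trifluoromethyl group. The pentafluorophenyl member has a six-membered carbon ring bonded to C5 through one ring carbon, with a fluorine on each of the other five. Position, worth noting: C5 is bonded to C1, one end of the breaking bond, so the group sits next to an atom that loses a bond, and on a carbon of the ring's double bond. Each product is an open-chain diene with methylene ends at C1 and C2, joined through C5 and C8, and the group stays on C5: the trifluoroacetyl group in one, the pentafluorophenyl group in the other.

Gaps of 1.0 kcal/mol or less are left uncalled; one set of geometries, from B3LYP-D3(BJ)/def2-SVP, serves both levels; either member's barrier starts from the reactant at its lowest located minimum; the numbers compared are electronic energies in the gas phase.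

At B3LYP/def2-SVP one finds a barrier of 34.9 kcal/mol for the trifluoroacetyl member and of 37.7 kcal/mol for the pentafluorophenyl member: the trifluoroacetyl member has the lower barrier, by 2.8 kcal/mol.

At B3LYP-D3(BJ)/def2-SVP, the trifluoroacetyl member has a barrier of 34.1 kcal/mol and the pentafluorophenyl member one of 36.9 kcal/mol; the trifluoroacetyl member's is the lower by 2.8 kcal/mol.

Going from B3LYP/def2-SVP to B3LYP-D3(BJ)/def2-SVP, the barrier of the trifluoroacetyl member moves by -0.8 kcal/mol, that of the pentafluorophenyl member by -0.8 kcal/mol; the gap, the pentafluorophenyl member's barrier less the trifluoroacetyl member's, stays at +2.8 kcal/mol: unchanged to the tenth.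

Over 177 counted pairs, made of 120 reactions of this class, a single barrier moves by a median of 0.7 kcal/mol, the gap of a pair by a median of 0.1 kcal/mol, signs left aside; eight of ten gaps stay within 0.8 kcal/mol; of the 113 pairs whose gap is called at B3LYP/def2-SVP, the order at B3LYP-D3(BJ)/def2-SVP is the same in 107, the reverse in none and too close to call in 6; this pair is among those counted.

For a further pair of this class, carry the gap over from B3LYP/def2-SVP to B3LYP-D3(BJ)/def2-SVP unchanged and allow 0.8 kcal/mol, which covers eight cases of ten; a barrier by itself moves by 0.7 kcal/mol in the median, at least twice as far as a gap (0.1 kcal/mol); how true either level is lies outside these numbers.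

For this pair the gap's move is 0.0 kcal/mol: within the 0.8 kcal/mol that covers eight cases of ten; the pair's order holds: the trifluoroacetyl member has the lower barrier at B3LYP/def2-SVP and at B3LYP-D3(BJ)/def2-SVP.

How often such an estimate holds was counted on some computed cases of the class; for further cases it may hold less often.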